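Student: In `C[C:5](=[O:3])[C@:8]([O-:4])([OH:2])[CH:6]1OCCO1>>C[C@:5]([O-:3])([C:8](=[O:4])[OH:2])[CH:6]1OCCO1`, which bonds change, where does the transition state lie, and how high is the climb to it?

Tutor: Start with the bonds that have to be made and broken. C6-C5 is the new bond, and C8-C6 is lost. Now read the left side atom by atom. C8 carries O4, which bears the formal negative charge, the hydroxyl oxygen O2, the ring carbon C6 and the carbonyl carbon C5. C5 carries the methyl group and the doubly bonded O3. The five-membered ring holds two oxygens and is drawn the same way on both sides. C6 is the ring carbon between those two oxygens.

On the right side, C5 carries the methyl group, O3, C6 and C8, and the formal negative charge stands on O3. C8 is the carbon of a carboxylic acid group, with O4 doubly bonded and O2 as its hydroxyl oxygen. C5 and C8 are joined on both sides. C6 is joined to C8 on the left and to C5 on the right, so the ring carbon changes its neighbour. C8-O4 rises to a double bond, and C5-O3 drops to a single bond. The step drawn here, read from left to right, is a 1,2-shift of a carbon group in the hydroxide adduct of an aliphatic 1,2-diketone, the migration step of the benzilic acid rearrangement.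

Let us follow these atoms along the path. The level is B3LYP-D3(BJ)/ma-def2-SVP (with p functions on hydrogen) in a conductor-like polarizable continuum model of water and the energies are given in electronic energy, unless something else is named; a barrier is counted from the minimum at the reactant end of the path; the geometries were optimised in that medium too. Charges are IAO charges and bond orders are Wiberg bond orders in the IAO basis.

Look at C6 and at its two partners, C5 and C8: at 3% of the stretch of the path in which the bonds change the electronic energy at B3LYP-D3(BJ)/ma-def2-SVP (with p functions on hydrogen) in a conductor-like polarizable continuum model of water is 6.5 kcal/mol above the minimum at the reactant end of the path, with C6-C5 at 2.39 Å (bond order 0.03), C8-C6 at 1.66 Å (0.79). Along the path the bonds change in one stage.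

Where does the transition state lie? The transition state lies at 41% of the stretch of the path in which the bonds change.

How far have C6-C5 and C8-C6 changed at that point? The two forming and breaking bonds have made 46% of their change in bond order at the transition state, on average: by that measure (under 40% early, over 60% late) it is central; where it lies on the way, in per cent of the stretch, is another measure.

And how high is the climb? The calculation gives a barrier in electronic energy above the minimum at the reactant end of the path at B3LYP-D3(BJ)/ma-def2-SVP (with p functions on hydrogen) in a conductor-like polarizable continuum model of water that comes to 18.5 kcal/mol. Beside it stands a barrier in electronic energy above the minimum at the reactant end of the path at ωB97M-V/def2-TZVP//B3LYP-D3(BJ)/ma-def2-SVP (with p functions on hydrogen) in a conductor-like polarizable continuum model of water that comes to 23.6 kcal/mol.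

Turn once more to C6-C5 and C8-C6: at 100% of the stretch of the path in which the bonds change the electronic energy at B3LYP-D3(BJ)/ma-def2-SVP (with p functions on hydrogen) in a conductor-like polarizable continuum model of water is 1.2 kcal/mol above the minimum at the reactant end of the path, with C6-C5 at 1.67 Å (bond order 0.81), C8-C6 at 2.41 Å (0.02). At 100% of that stretch the path is not yet at its end: the energy there lies 8.2 kcal/mol above the minimum at the product end of the path. The step comes out with a reaction energy in electronic energy between the minima at the two ends of the path at B3LYP-D3(BJ)/ma-def2-SVP (with p functions on hydrogen) in a conductor-like polarizable continuum model of water that comes to -7.0 kcal/mol.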